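`O=[C:5]1[C@H:6]2[CH:8]=[CH:10][C@@:4](C(F)(F)F)([O:9]1)[C:3](C(F)(F)F)=[CH:1]2>>O=[C:5]=[O:9].FC(F)(F)[c:4]1[cH:10][cH:8][cH:6][cH:1][c:3]1C(F)(F)F`

`CO[C@@:4]12[CH:10]=[CH:8][C@@H:6]([C:5](=O)[O:9]1)[CH:1]=[C:3]2C(F)(F)F>>CO[c:4]1[cH:10][cH:8][cH:6][cH:1][c:3]1C(F)(F)F.O=[C:5]=[O:9]`

Each of the two reactions drawn here, read from left to right, is a retro-Diels-Alder loss of carbon dioxide from the bicyclic adduct of a 2-pyrone and an alkyne.

One group separates the two drawings: C4 carries a trifluoromethyl group in the trifluoromethyl member and a methoxy group in the methoxy member. The rest of the two starting molecules is the same. Each is a bicyclic lactone with two bridgehead carbons, C4 and C6. Three bridges link them: C10 and C8, joined by a double bond; C3 and C1, joined by a double bond; and the lactone bridge of O9 and the carbonyl carbon C5. O9 is attached to C4, and C5 is attached to C6. C3 is the direct neighbour of C4 and carries a trifluoromethyl group in both members. C6 carries a hydrogen.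

Two bonds break in both members: C6-C5 and C4-O9. No bond forms between atoms that were apart. O9-C5 rises to a double bond, and the carbonyl oxygen stays on C5. The lactone bridge leaves as carbon dioxide. The carbons C1, C3, C4, C10, C8 and C6 form one ring, which remains and becomes a benzene ring. The changed group sits directly on a reacting atom: C4 is the carbon that gives up its bond to O9. The benzene product of the trifluoromethyl member carries trifluoromethyl groups on the neighbouring carbons C4 and C3. That of the methoxy member carries a methoxy group on C4 and a trifluoromethyl group on C3.

All barriers here are electronic energies in the gas phase; a barrier means, for both members, the height above the reactant at its lowest located minimum; a gap is called only where it is larger than 1.0 kcal/mol; the energies at both levels rest on the geometries optimised at B3LYP-D3(BJ)/def2-SVP.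

For the trifluoromethyl member the barrier at B3LYP-D3(BJ)/def2-SVP is 15.8 kcal/mol, for the methoxy member it is 7.0 kcal/mol; the methoxy member's is the lower by 8.8 kcal/mol.

The barriers at ωB97M-V/def2-TZVP are 20.9 kcal/mol for the trifluoromethyl member and 10.9 kcal/mol for the methoxy member, a gap of 10.0 kcal/mol with the methoxy member as the lower.

The change from B3LYP-D3(BJ)/def2-SVP to ωB97M-V/def2-TZVP moves the trifluoromethyl member's barrier by +5.1 kcal/mol and the methoxy member's by +3.9 kcal/mol; taken as the methoxy member's barrier less the trifluoromethyl member's, the gap is -8.8 kcal/mol at B3LYP-D3(BJ)/def2-SVP and -10.0 kcal/mol at ωB97M-V/def2-TZVP, a move of 1.2 kcal/mol.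

Among 329 counted pairs that 247 reactions of the class form, barriers move by 4.9 kcal/mol in the median, gaps by 0.2 kcal/mol, each taken without its sign; in eight of ten pairs the gap moves by 0.4 kcal/mol at most; of the 129 pairs with a called gap at B3LYP-D3(BJ)/def2-SVP the order is the same at ωB97M-V/def2-TZVP for 118, the other way round for none and too close to call for 11; this pair is one of those counted.

As for a further pair of this class, carry the gap over from B3LYP-D3(BJ)/def2-SVP to ωB97M-V/def2-TZVP unchanged and allow 0.4 kcal/mol, which covers eight cases of ten; a barrier by itself moves by 4.9 kcal/mol in the median, at least twice as far as a gap (0.2 kcal/mol); how true either level is lies outside these numbers.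

Here the gap moves by 1.2 kcal/mol, which is beyond the allowance of 0.4 kcal/mol; and the order stands: the lower barrier is the methoxy member's at B3LYP-D3(BJ)/def2-SVP and at ωB97M-V/def2-TZVP.

How often such an estimate holds was counted on some computed cases of the class; for further cases it may hold less often.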